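Put a methoxy group or a bromo group on the furan carbon that has to take up the aldehyde oxygen: what happens to the barrier, and what happens at the transition state?

The two furans are `CO[c:3]1[cH:5][cH:2][cH:6]o1` and `Br[c:3]1[cH:5][cH:2][cH:6]o1`, and each meets the same aldehyde, `[O:7]=[CH:8]C1CC1`. Look at what has to happen. The ring carbons C3 and C6 both sit next to the ring oxygen, and they are the two atoms that reach out to the aldehyde. Two bonds form: C6-C8 and C3-O7. C8-O7 drops to a single bond, C2-C5 rises to a double bond, and C6-C2 and C5-C3 drop to single bonds. The atoms C3, C5, C2, C6, C8 and O7 make up the ring of reacting atoms, and the adducts are `CO[C@@]12C=C[C@@H](O1)[C@H](C1CC1)O2` and `Br[C@]12C=C[C@H](O1)[C@@H](C1CC1)O2`.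

The one thing changed is the group on C3. It stands directly on an atom that gains a bond, while C6, across the ring oxygen, carries a hydrogen in each member. That leaves three things to ask. How high is each barrier? What happens to the bond at C3? Does a swap at C3 reach the bond at C6?

Start with the energies, where barriers are counted from the separated molecules; unless something else is named they are given in electronic energy, in the gas phase, at ωB97M-V/def2-TZVP//B3LYP-D3(BJ)/def2-SVP. In the calculation, going from the methoxy member to the bromo member raises the barrier in electronic energy above the separated molecules at ωB97M-V/def2-TZVP//B3LYP-D3(BJ)/def2-SVP in the gas phase by 9.3 kcal/mol, from 18.2 kcal/mol to 27.5 kcal/mol.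

Now the two saddle points, one bond at a time, beginning at the carbon that carries the group. How long is C3-O7 in each? In the optimised structures, C3-O7 at the transition state of the methoxy member, 2.11 Å, is longer than that bond at the transition state of the bromo member, 2.00 Å. Then the partner bond comes into view. The geometries show 1.82 Å for C6-C8 and 2.11 Å for C3-O7 at the transition state of the methoxy member, alongside 1.85 Å for C6-C8 and 2.00 Å for C3-O7 at the transition state of the bromo member.

Distances alone give no measure of how far each bond has come, and for that we need bond orders: bond orders are Wiberg bond orders in the IAO basis, at B3LYP-D3(BJ)/def2-SVP. Which of the two new bonds has come further in each member? C6-C8 is further along than C3-O7 at the transition state of the methoxy member, and at the transition state of the bromo member, C3-O7 is less advanced than C6-C8. How evenly do the two bonds change? Here the synchronicity at the transition state of the bromo member, 0.76, is larger than that at the transition state of the methoxy member, 0.63. Side by side, the two members are about the same in the C6-C8 distance and the mean share of their change in bond order that the two forming bonds have made, all at the transition state. Along the path, the transition state is central in both members.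

Where does each step end once the new ring is closed? For the two adducts, the reaction energy in electronic energy between the separate, relaxed molecules of the two sides at ωB97M-V/def2-TZVP//B3LYP-D3(BJ)/def2-SVP in the gas phase for the methoxy member, -2.7 kcal/mol, is lower than that for the bromo member, 3.1 kcal/mol. For the two climbs, a second reading: the barrier in electronic energy above the separated molecules at B3LYP-D3(BJ)/def2-SVP in the gas phase for the methoxy member, 16.8 kcal/mol, is lower than that for the bromo member, 27.0 kcal/mol.

And the C3-O7 distance at the transition state: how does it go with the barrier?

In this pair the lower barrier in electronic energy above the separated molecules at ωB97M-V/def2-TZVP//B3LYP-D3(BJ)/def2-SVP in the gas phase goes with the longer C3-O7 distance at the transition state.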